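`C[NH:5][C:1](=[O:3])/[C:2](O)=[N:6]\O`

Next to the amide carbonyl carbon C1, which carries the oxygen O3 and the methylamino nitrogen N5, stands C2, which bears a hydroxyl group and a double bond to N6, and N6 bears a second hydroxyl group: `C[NH:5][C:1](=[O:3])/[C:2](O)=[N:6]\O>>C[NH:5][N:6](O)[C:2](O)=[C:1]=[O:3]`. A nitrogen-nitrogen bond forms, a carbon-nitrogen bond breaks, a carbon-carbon single bond becomes a double bond and a carbon-nitrogen double bond becomes a single bond: this step and the other members of its class, steps that start from one molecule, taken from a public data set and computed anew, share this pattern of bonds. The sorting looks at the changing bonds and at which of them share an atom, at nothing beyond in the molecule; the members hold up to 9 non-hydrogen atoms. The reactant is a neutral open chain in which N5, C1, C2 and N6 follow one another, with N5 and N6 at the two ends of that run of atoms and no bond between them. O3 stands on C1, off this run. N5 bears a methyl group and one hydrogen, and its link to the remainder of the molecule is the amide bond to C1. In the step, N5-N6 forms and N5-C1 breaks, which moves the attachment of the methylamino nitrogen from carbon to nitrogen. C2-C1 rises to a double bond, and C2-N6 drops to a single bond. At the saddle point, N5, C1, C2 and N6 form a four-membered ring, and O3 lies outside it. The product is a neutral open-chain hydrazine bearing a ketene unit: C1 now has two neighbours, C2 and O3, with a double bond to each, and N6 bears N5, C2 and a hydroxyl group through three single bonds. Both barriers count from the minimum at the reactant end of the path, at B3LYP-D3(BJ)/def2-SVP, with geometries and harmonic frequencies of that level, as an ideal gas at 298.15 K and 1 atm; in this class one molecule passes through the saddle point. A free energy of activation holds more than the electronic barrier: the changes in zero-point energy and thermal enthalpy, and the entropy change times minus the temperature. -0.9 kcal/mol: that is the correction of this step, whose barrier is 89.7 kcal/mol in electronic energy and 88.8 kcal/mol in free energy. Counted over 56 of the class's steps, the correction has a median of -1.5 kcal/mol; the middle four fifths reach from -2.5 kcal/mol to -0.6 kcal/mol; the step told here lies inside that range. The rule to carry over: electronic barrier less 1.5 kcal/mol gives the barrier in free energy, within 1.0 kcal/mol for at least four in five counted steps. The rule's answer for this step is 88.2 kcal/mol, the calculated barrier 88.8 kcal/mol; they part by 0.6 kcal/mol: inside the margin.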